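`C/[N:5]=[N+:7](\C)[N-:1]C(=O)C(F)F.CS[C:4]#[CH:3]>>CS[C:4]1=[CH:3][N:5](C)[N:7](C)[N:1]1C(=O)C(F)F`

`C/[N:5]=[N+:7](\C)[N-:1]C(=O)CC#N.CS[C:4]#[CH:3]>>CS[C:4]1=[CH:3][N:5](C)[N:7](C)[N:1]1C(=O)CC#N`

Taken from left to right as drawn, each of the two reactions is a 1,3-dipolar cycloaddition of an azimine to an alkyne.

Both reactions share one partner, the terminal alkyne whose C3 carries hydrogen and whose C4 carries the methylsulfanyl group, and both share the azimine chain of N5, N7 and N1: N5 and N7 each bear a methyl group, N7 has the formal positive charge and N1 the formal negative charge. In each reaction the left-hand side holds an azimine and this alkyne as two separate molecules; the right-hand side holds one molecule, with a five-membered ring of N1, N7, N5, C3 and C4 and no formal charges. In both members the right-hand side has two bonds that the left-hand side has not: N5-C3 and N1-C4. No link between atoms is gone, but N5-N7 drops to a single bond, and C3-C4, a triple bond on the left, is a double bond on the right. The one group that is changed stands on the carbonyl carbon attached to N1: difluoromethyl in the difluoromethyl member, and cyanomethyl in the cyanomethyl member, where a methylene carbon carries the cyano group. That carbonyl carbon is next to N1, an atom whose bonds change, so the changed group stands one atom further off, on each side of both reactions.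

Structures are not part of the comparison: reactants and products are those optimised at B3LYP-D3(BJ)/def2-SVP for both levels; two reaction energies within 1.0 kcal/mol of each other are too close to call; otherwise the more negative one is named as the lower; one definition serves both members: right-hand side less left-hand side, taken between the separate, relaxed molecules of the two sides; only the level changes; the reaction energies stay electronic and in the gas phase.

The reaction energies at B3LYP-D3(BJ)/def2-SVP are -65.6 kcal/mol (the difluoromethyl member) and -65.0 kcal/mol (the cyanomethyl member): a difference of 0.6 kcal/mol, too close to call.

At B3LYP-D3(BJ)/def2-TZVP, -53.2 kcal/mol is computed as the reaction energy of the difluoromethyl member, -54.8 kcal/mol as that of the cyanomethyl member; the cyanomethyl member's reaction energy is the lower of the two, by 1.6 kcal/mol.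

The cyanomethyl member's reaction energy less the difluoromethyl member's equals the energy of an exchange on paper, in which the cyanomethyl member's reaction runs forwards and the difluoromethyl member's backwards.

On going from B3LYP-D3(BJ)/def2-SVP to B3LYP-D3(BJ)/def2-TZVP the reaction energy of the difluoromethyl member shifts by +12.4 kcal/mol, the one of the cyanomethyl member by +10.2 kcal/mol: the difference goes from +0.6 kcal/mol to -1.6 kcal/mol, a change of 2.2 kcal/mol.

In this class, where 570 pairs of 377 reactions are counted, 1.1 kcal/mol is the median size of a difference's change, 9.5 kcal/mol that of a reaction energy's shift; in eight pairs out of ten the change is 1.8 kcal/mol or less; for the 447 pairs that can be ranked at B3LYP-D3(BJ)/def2-SVP, the ranking at B3LYP-D3(BJ)/def2-TZVP is the same in 411, reversed in none and too close to call in 36; the pairs counted for the class include this pair.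

If a pair is a new one of this class, carry the difference at B3LYP-D3(BJ)/def2-SVP over unchanged; eight times out of ten the difference at B3LYP-D3(BJ)/def2-TZVP lies within 1.8 kcal/mol of that; the ranking is kept in 411 of 447 ranked pairs; one reaction energy alone shifts by 9.5 kcal/mol in the median, at least double the 1.1 kcal/mol of a difference; whether either level is right in itself, these counts do not say.

Carried over unchanged, this pair's difference would be off by 2.2 kcal/mol, outside the 1.8 kcal/mol allowed; and a ranking is possible at B3LYP-D3(BJ)/def2-TZVP (the cyanomethyl member lower) but not at B3LYP-D3(BJ)/def2-SVP.

How often such an estimate holds was counted on some computed cases of the class; for further cases it may hold less often.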